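`[Pd+:2](<-[OH:7][B-:4]1([c:3]2ccc(cc2)F)OCC[O:8]1)([c:1]1c[nH]c2c1[C@@H]1[C@]3(N=C(N)[NH:6]1)CCCN3C2=O)<-[P:5](C1CCCCC1)(C1CCCCC1)C1CCCCC1`

The bonds to watch here are Pd2-C3 and C3-B4: `[Pd+:2](<-[OH:7][B-:4]1([c:3]2ccc(cc2)F)OCC[O:8]1)([c:1]1c[nH]c2c1[C@@H]1[C@]3(N=C(N)[NH:6]1)CCCN3C2=O)<-[P:5](C1CCCCC1)(C1CCCCC1)C1CCCCC1>>[Pd:2](<-[P:5](C1CCCCC1)(C1CCCCC1)C1CCCCC1)([c:1]1c2c(C(N3[C@]4([C@@H]2[NH:6]C(N)=N4)CCC3)=O)[nH]c1)(<-[OH:7][B:4]1OCC[O:8]1)[c:3]1ccc(F)cc1`

The bond Pd2-C3 is completed, and C3-B4 is lost. The drawing shows a transmetalation from a bound boronate. The group on the move is the fluorophenyl ring, with fluorine para to C3, travelling from boron over to palladium. The geometries and energies rest on OrbMol v2, a neural network potential.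

Reading the start, palladium holds C1, a ring carbon of a pyrrole fused into the polycyclic core, and O7, the hydroxy oxygen on boron. The phosphine is tricyclohexylphosphine, bound through P5. At the start C3 is bound to B4 and already reaches the fourth site on Pd2. B4 carries C3, O7 and the oxygens of a five-membered ring closed by an ethylene bridge, with O8 among them. The core also holds a lactam carbonyl, a pyrrolidine ring and a five-membered cyclic guanidine, and H6 sits on a ring nitrogen of that guanidine. In the end drawing, O7 still links palladium to boron, and B4 keeps its ring oxygens. Only this step of the coupling was computed, starting from the bound boronate.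

Questions for myself. How far along is the transfer at the top? Does O7 hold on to both palladium and boron? Which atoms face each other across the metal? What happens to the contact between H6 and O8? And what does the step cost?

First the moving carbon. Pd2-C3 stands at 2.15 Å at the saddle point, against 2.37 Å in the form it leaves and 2.03 Å in the form it reaches, and in the form it leaves C3-B4 is 1.64 Å, at the transition state 2.01 Å. Now the boron end. The total of the angles between the oxygens at B4 reads 342° in the transition structure, against 324° in the form it leaves and 360° in the form it reaches, and B4-O7 goes from 1.55 Å through 1.46 Å in the transition structure to 1.38 Å. On the palladium side, in the form it leaves Pd2-O7 is 2.16 Å, at the saddle point 2.18 Å, and Pd2-C1 runs from 1.97 Å through 1.98 Å in the transition state to 1.98 Å. At the saddle point the four atoms on Pd2 pair off, C3 across from P5 and O7 across from C1, and the angle C1-Pd2-O7 goes from 167° through 170° in the transition structure to 167°. Then the core and the boron ring. The distance H6···O8 stands at 2.7 Å in the transition structure, against 2.1 Å in the form it leaves and 4.0 Å in the form it reaches. The potential approximates ωB97M-V/def2-TZVPD.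

On to the energies. Gas-phase electronic energy is meant, measured from the starting form, save where noted. This step carries an 11.8 kcal/mol barrier in electronic energy. One initial conformer stands behind the barrier. I also note a free energy barrier of 10.9 kcal/mol at 298 K (low modes after Grimme) and a barrier of 13.1 kcal/mol in electronic energy for the way back. The end lies 1.3 kcal/mol below the start in electronic energy, and in free energy at 298 K the end lies at -2.8 kcal/mol against the start.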